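`CN(C)C(=O)c1cc[c:1]([C:2](=O)[N:3]=[N+:4]=[N-:8])cc1`

Which bonds have to be made and broken, among C1-N3, C1-C2 and N3-N4, in `CN(C)C(=O)c1cc[c:1]([C:2](=O)[N:3]=[N+:4]=[N-:8])cc1>>CN(C)C(=O)c1cc[c:1]([N:3]=[C:2]=O)cc1.[N:4]#[N:8]`?

The step drawn here, read from left to right, is a Curtius rearrangement.

What stands on the left? The one reactant, `CN(C)C(=O)c1cc[c:1]([C:2](=O)[N:3]=[N+:4]=[N-:8])cc1`, is an acyl azide built on a benzene ring. The ring bears a dimethylamide group and, para to it at C1, the carbonyl carbon C2. C2 holds a doubly bonded oxygen and a single bond to N3. N3 opens a chain of three nitrogens, N3, N4 and N8, drawn with double bonds N3-N4 and N4-N8, a formal positive charge on N4 and a formal negative charge on N8.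

What stands on the right? There are two molecules. `CN(C)C(=O)c1cc[c:1]([N:3]=[C:2]=O)cc1` is an aryl isocyanate, in which C1 bears N3 and C2 lies between N3 and the oxygen, with a double bond on each side of C2. `[N:4]#[N:8]` is molecular nitrogen, made of N4 and N8 alone and free of formal charges.

Which bonds are new, and which are gone? C1-N3 forms, a new bond between the ring carbon and the nitrogen. C1-C2 breaks, and C1 passes from C2 to N3. N3-N4 breaks, and N4 and N8 leave as a separate molecule. C2-N3, drawn single in the acyl azide, rises to a double bond. N4-N8, drawn double on the left, is triple on the right.

What surrounds the reacting atoms? C1 is a ring carbon that bears no hydrogen. N3 has two neighbours on each side: C2 and N4 on the left, C1 and C2 on the right. C2 has three neighbours on the left, C1, N3 and the oxygen, and two on the right, N3 and the oxygen.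

Reaction energies are differences between the separate, relaxed molecules of the two sides; the energies are electronic, in the gas phase; the geometries come from B3LYP-D3(BJ)/def2-SVP and stay the same at both levels.

For this step the calculation gives a reaction energy of -44.3 kcal/mol at B3LYP-D3(BJ)/def2-SVP and of -53.3 kcal/mol at ωB97M-V/def2-TZVP; the shift is -9.0 kcal/mol.

In this class, with 224 steps counted, the same change of level shifts the reaction energy by -9.1 kcal/mol in the median, by -9.6 kcal/mol to -8.6 kcal/mol in eight of ten; this step, one of those counted, lies inside that span.

With a further step of this class in hand, the reaction energy at ωB97M-V/def2-TZVP is estimated as the one at B3LYP-D3(BJ)/def2-SVP less 9.1 kcal/mol, usually to within 0.5 kcal/mol, as far as that span reaches from the median; such a margin covers the move from one level to the other and says nothing of the error left at the second.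

On this step: -44.3 kcal/mol less 9.1 kcal/mol gives -53.4 kcal/mol, where ωB97M-V/def2-TZVP gives -53.3 kcal/mol; the difference, 0.1 kcal/mol, is inside the margin.

How often such an estimate holds was counted on some computed cases of the class; for further cases it may hold less often.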